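Start with what hangs on the atoms that react in `O=c1o[cH:6][c:2](C(F)(F)F)[cH:1][cH:3]1.O=[N+]([O-])c1ccc([C:5]#[CH:8])cc1>>O=C1O[C@H:6]2[C:2](C(F)(F)F)=[CH:1][C@@H:3]1[CH:8]=[C:5]2c1ccc([N+](=O)[O-])cc1`. The step drawn here, read from left to right, is a Diels-Alder reaction of a 2-pyrone with an alkyne.

The pyrone ring holds a ring oxygen and, bonded to it, the lactone carbonyl carbon. The other four ring atoms form the carbon chain C3, C1, C2, C6. C3 is bonded to the carbonyl carbon and carries one hydrogen. C6 is bonded to the ring oxygen and also carries one hydrogen. C2, right beside C6, bears the trifluoromethyl group, and C1, between C2 and C3, carries a hydrogen. Drawn with localised bonds, the ring has double bonds at C3-C1 and C2-C6, with C1-C2 single between them.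

The alkyne is a terminal one: C8 carries a hydrogen, and C5 carries a phenyl ring with a nitro group para to the triple bond.

Two bonds form: C3-C8 joins the ring carbon beside the carbonyl to the terminal alkyne carbon, and C6-C5 joins the ring carbon beside the oxygen to the aryl-bearing alkyne carbon. C3-C1 drops to a single bond, C2-C6 drops to a single bond, and C1-C2 rises to a double bond. C8-C5 drops to a double bond.

New in the product is an all-carbon ring through C3, C1, C2, C6, C5 and C8, spanned by the lactone bridge between C3 and C6. Those two are now saturated carbons with one hydrogen each, while the trifluoromethyl group sits on the alkene carbon C2 and the aryl group on the alkene carbon C5.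

Geometries from B3LYP-D3(BJ)/def2-SVP; on them electronic energies in the gas phase, barriers from the separated molecules. This step's barrier reads 27.8 kcal/mol at B3LYP/def2-SVP and 17.2 kcal/mol at B3LYP-D3(BJ)/def2-SVP, a move by -10.6 kcal/mol. Eight of ten of the 77 steps of its class computed alike show a move between -11.0 kcal/mol and -8.9 kcal/mol, with a median of -10.0 kcal/mol: this step lies inside that span. For a next step of this class computed alike: add the class's median to the barrier at B3LYP/def2-SVP and allow for 1.1 kcal/mol: in eight of ten or more of these steps the sum lay that near the barrier at B3LYP-D3(BJ)/def2-SVP. On this step itself 27.8 kcal/mol with the median added gives 17.8 kcal/mol, 0.6 kcal/mol from the 17.2 kcal/mol at B3LYP-D3(BJ)/def2-SVP: within that allowance; without the median added the miss is 10.6 kcal/mol; this step is one of the 77 steps counted.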